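`CC(=O)[C:6]#[N+:8][O-:5].C[CH:2]=[CH2:9]`

Let us start with the ring of five atoms in which everything happens: C6, N8 and O5 from one partner, C2 and C9 from the other. Here is the whole reaction with its labels, `CC(=O)[C:6]#[N+:8][O-:5].C[CH:2]=[CH2:9]>>CC(=O)[C:6]1=[N:8][O:5][CH2:9][C@H:2]1C`. You have `CC(=O)[C:6]#[N+:8][O-:5]`, in which the acetyl group sits on C6, C6 is drawn with a triple bond to N8, and N8 carries the formal positive charge next to the negative O5. You also have `C[CH:2]=[CH2:9]`, where C2 bears the methyl group and C9 is the methylene end. The product is `CC(=O)[C:6]1=[N:8][O:5][CH2:9][C@H:2]1C`, a drawn ring of five members.

What has to change? Read it off the drawings. C6-C2 forms. O5-C9 forms. C6-N8 drops to a double bond, and C2-C9 drops to a single bond. In the product the methyl-bearing carbon stands next to the carbon with the acetyl group, and the methylene carbon is joined to oxygen.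

Now the open questions. Where on the path does the transition state lie? How high is it? Do the bonds change in one go or in separate phases? And how do the two new bonds stand at each end of the stretch?

Two conventions, and then we walk. On wording, by bond order is meant the Wiberg bond order in the IAO basis, by charge the IAO charge. On energies, unless something else is named, an energy here is an electronic energy at B3LYP-D3(BJ)/def2-SVP in the gas phase, and a barrier is counted from the complex of the two partners.

Begin at the reactant end and look at the two gaps that have to close, carbon to carbon and oxygen to carbon. In the calculation, at 2% of the stretch of the path in which the bonds change the electronic energy at B3LYP-D3(BJ)/def2-SVP in the gas phase is 8.6 kcal/mol above the complex of the two partners, with C6-C2 at 2.55 Å (bond order 0.06), O5-C9 at 2.74 Å (0.05).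

Where is the top? According to the computed path, the transition state comes at 29% of the stretch of the path in which the bonds change. You can put a word to that position too: judged by how far the bond changes have come, the transition state is early. How high is it? The saddle point stands on a barrier in electronic energy above the complex of the two partners at B3LYP-D3(BJ)/def2-SVP in the gas phase that comes to 12.9 kcal/mol. Single-point energies on the same geometries yield a barrier in electronic energy above the complex of the two partners at ωB97M-V/def2-TZVP//B3LYP-D3(BJ)/def2-SVP in the gas phase that comes to 15.7 kcal/mol.

Next, keep your eye on each new bond by itself and ask where it passes the midpoint of its own change. For the carbon-carbon bond, C6-C2 reaches half of its change at 43% of the stretch of the path in which the bonds change. For the oxygen-carbon bond, O5-C9 reaches half of its change at 56% of that stretch.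

One phase or several? For the shape of the whole event, along the path the bonds change in one stage.

Last, go to the product end and look again at the same two contacts, now as edges of the closing ring. Down there, at 98% of the stretch of the path in which the bonds change the electronic energy at B3LYP-D3(BJ)/def2-SVP in the gas phase is 32.9 kcal/mol below the complex of the two partners, with C6-C2 at 1.55 Å (bond order 0.96), O5-C9 at 1.66 Å (0.83).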